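Looking at `O=C(c1cc(C)c(O)c(C)c1)/[CH:3]=[CH:5]/c1sccc1.[CH:6]1=[CH:1][CH:2]=[CH:4]C1.S=C(NC1CCCCC1)Nc1cc(cc(C(F)(F)F)c1)C(F)(F)F>>[CH:2]1[C@@H:4]2C[C@@H:6]([C@H:5](c3sccc3)[C@H:3]2C(=O)c2cc(c(c(c2)C)O)C)[CH:1]=1.c1c(C(F)(F)F)cc(C(F)(F)F)cc1NC(=S)NC1CCCCC1`, the forecaster pictured one concerted but uneven event. This is a Diels-Alder reaction of an unsaturated carbonyl compound with a thiourea beside it. In the substrate, a ketone joins the alkene C3-C5 to an aryl ring bearing a hydroxyl group and two methyl groups, and a thienyl ring stands on C5. In the cyclopentadiene, C6 and C4 are the ends of the diene. The aryl cyclohexyl thiourea appears unchanged on both sides. In the product, C5-C6 and C3-C4 are new bonds, C1-C2 is a double bond, and C3-C5, C6-C1 and C2-C4 are single bonds.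

The forecaster saw the structures, the bonds that change, the method and the questions, and no number. The forecaster thought that the thiourea would take no covalent part. Its two nitrogen-hydrogen groups should bind the ketone oxygen and make the alkene a stronger electron acceptor. The forecaster reasoned that the ketone would make C5 the electrophilic end of the alkene, with the larger coefficient in the acceptor orbital. C5-C6 should therefore run ahead of C3-C4, and binding at the oxygen should widen this gap. The thienyl group should pull the other way to a limited degree by donating electron density into the alkene. The hydroxyl-bearing aryl ring should similarly weaken the carbonyl as an acceptor. The forecaster concluded that the imbalance should be clear but not extreme, with C5-C6 shorter than C3-C4 at the transition state.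

For the barrier, the forecaster reasoned from a simple enone with cyclopentadiene. The beta substituent and the lost extended conjugation should raise that height, and thiourea activation should lower it. The forecaster argued that attraction between the partners on the reactant side would add somewhat to the height. The forecaster judged that these effects should partly offset one another.

Geometries and energies come from OrbMol v2, which is a neural network potential. The potential mimics ωB97M-V with def2-TZVPD. Geometries and energies both include a correction from a small network taught on related steps at the potential's target DFT level. Counting starts at the path's first minimum, in gas-phase electronic energy; at the start of the path the molecules form a single complex. The computation returns a barrier that comes to 18.2 kcal/mol. The blind forecast of 15.0 kcal/mol for the barrier turned out 3.2 kcal/mol too low. The step as a whole has a reaction energy of -22.2 kcal/mol between the minima at either end, the products staying together as one complex. A single conformer and arrangement of the partners was followed, and a lower one may exist.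

Now the geometry of the saddle point. Bond orders are of Wiberg's kind, from GFN2-xTB. The alkene of the substrate appears with a bond order of 1.38 for C3-C5 at the saddle. The diene unit shows a bond order of 1.42 for C6-C1, a bond order of 1.40 for C1-C2 and a bond order of 1.50 for C2-C4. The two new bonds show a bond order of 0.37 for C5-C6 and a bond order of 0.23 for C3-C4. In the product they appear as C5-C6 at 1.56 Å at the product end and C3-C4 at 1.57 Å in the path's last minimum. The computed saddle point has a C5-C6 distance of 2.09 Å. The guess of 2.08 Å for C5-C6 came out 0.01 Å too short. The other new bond appears with C3-C4 of length 2.35 Å at the saddle point. The forecast of 2.52 Å for C3-C4 ended up 0.17 Å too long. The drawing leaves out a hydrogen bond from a hydrogen on nitrogen of the aryl cyclohexyl thiourea to a carbonyl oxygen, present at all three points. The carbonyl group on the alkene lies away from the diene (exo), and the other approach is not told here.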